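Which bonds change in the step `CN(C)C(=O)[C@H:3]1O[CH2:8][CH:5]=[CH:2]1>>CN(C)C(=O)[c:3]1o[cH:8][cH:5][cH:2]1.[H][H]`, and how high is its barrier?

H3-H8 forms, H3-C3 breaks and C8-H8 breaks, so the reactant gives up two hydrogens as a molecule of dihydrogen. The remaining changes are changes of order within the ring. C3-C2 rises to a double bond, C5-C8 rises to a double bond, and C2-C5 drops to a single bond.

The labels show where these atoms stand. The reactant is a dihydrofuran, a five-membered ring made of C3, the ring oxygen, C8, C5 and C2. C3 carries H3 and the dimethylamide group, and its ring neighbours are the oxygen and C2. C8 carries H8 and a second hydrogen, and its ring neighbours are the oxygen and C5. The one double bond of the ring lies between C5 and C2, and each of these two carbons carries one hydrogen.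

The two carbons that give up hydrogen are thus the two ring carbons next to oxygen. They have no bond to each other: the ring oxygen links them along one path, C2 and C5 along the other. At C3, the bond to H3 gives way to a second bond to C2. At C8, the bond to H8 gives way to a second bond to C5. The double bond between C2 and C5 is given up in the same step, and a double bond now stands on either side of that link.

The product is a furan with the dimethylamide group on C3, and C8 keeps its second hydrogen. The ring stays five-membered, the ring oxygen keeps both its bonds to carbon, and no bond of the dimethylamide group changes. C3 is a stereocentre in the reactant and none in the furan. No atom bears a formal charge on either side of the arrow.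

How high is the barrier to this loss of dihydrogen?

Energies are electronic, at B3LYP-D3(BJ)/def2-SVP; the barrier is counted from the minimum at the reactant end of the path; each number in a solvent rests on single points at the gas-phase geometries and is set against the gas phase; 0.5 kcal/mol or less counts as about the same. The calculation finds a barrier of 49.6 kcal/mol in the gas phase. For acetonitrile, the conductor-like model raises the barrier by 0.4 kcal/mol; SMD raises it by 0.5 kcal/mol: both count as about the same as in the gas phase. For toluene, the conductor-like model raises the barrier by 0.2 kcal/mol; SMD raises it by 0.3 kcal/mol: both count as about the same as in the gas phase. Acetonitrile and toluene leave the barrier about where the other does, 0.2 kcal/mol apart, both in the conductor-like model. Charges are IAO charges. The named atoms are the ring carbons C2, C3, C5 and C8 with H8 and H3, and at them H3-C3 breaks, C8-H8 breaks, H3-H8 forms, C3-C2 rises to a double bond, C5-C8 rises to a double bond and C2-C5 drops to a single bond. At the transition state the named atoms bear 0.19 e less charge, signs aside, than at the reactant end of the path. In every 100 steps computed alike whose named atoms bear over 0.10 e less charge, signs aside, at the transition state, acetonitrile in the conductor-like model lowers the barrier in 31, raises it in 33 and leaves it about the same in 36: this step belongs to the 36 with about the same barrier; in SMD acetonitrile leaves this step's barrier about the same.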